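`COCc1ccccc1-[c:5]1[n:9][n:4][n:3](C)[n:8]1`

The question: how far along its path does the saddle point of this step lie, and where does that place stand among the steps of its class?

The answer starts from the groups on and next to the reacting atoms, as drawn. C5 carries a benzene ring, and the neighbouring carbon of that benzene ring carries a methoxymethyl group, a methylene carbon bonded to the oxygen of a methoxy group. N3 carries a methyl group. N4, N8 and N9 carry no substituent. N8 stands between C5 and N3, and N9 stands between C5 and N4. The reaction as drawn is `COCc1ccccc1-[c:5]1[n:9][n:4][n:3](C)[n:8]1>>COCc1ccccc1[C:5]#[N+:8][N-:3]C.[N:9]#[N:4]`.

As drawn, from left to right, this step is a loss of dinitrogen from a 2,5-disubstituted tetrazole to a nitrile imine.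

The reactant `COCc1ccccc1-[c:5]1[n:9][n:4][n:3](C)[n:8]1` holds a five-membered ring of one carbon and four nitrogens, and as drawn it carries no formal charge. Going round the ring from the carbon, the atoms run C5, N9, N4, N3, N8 and back to C5. Two bonds of this ring break in the same step: C5-N9 breaks, and N3-N4 breaks. No bond forms between atoms that were apart in the reactant. The other three ring bonds stay, and the ring opens into two fragments.

One fragment holds N9 and N4, the two neighbouring nitrogens that carry no substituent. It departs as dinitrogen, `[N:9]#[N:4]`, in which N4 and N9 are joined by a triple bond. The other fragment is the open chain of C5, N8 and N3, drawn as `C[N-:3][N+:8]#[C:5]c1ccccc1COC`. In this nitrile imine, C5 and N8 are joined by a triple bond, N8 bears a positive formal charge and N3 bears a negative one. C5 keeps its benzene ring, and N3 keeps its methyl group. The methoxymethyl group stands on the same carbon of the benzene ring in reactant and product, and none of its bonds is among those that change.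

A bond's progress is the share made of its change in Wiberg bond order from end to end of the path; the energies, electronic, in the gas phase, at B3LYP-D3(BJ)/def2-SVP, count from the minimum at the reactant end of the path. This step's barrier is 42.2 kcal/mol and its reaction energy +21.0 kcal/mol. The saddle point has C5-N9 at 1.82 Å (bond order 0.52) and N3-N4 at 2.13 Å (bond order 0.34). There the two breaking bonds have come 68% of their way on the mean; in its class, 215 steps computed alike, the median is 68% and eight of ten lie between 67% and 70%: this step lies at that median. These steps split at their median reaction energy, +18.9 kcal/mol: the less uphill half has its saddle points at a median of 68%, the other half at 68%: within a point of each other: in this class the two halves do not part; this step is of the more uphill half. Taken class by class, 116 classes computed alike: the classes' saddle points lie at a median of 27% in the third with the most downhill median reaction energies (-107.7 kcal/mol to -31.9 kcal/mol), 40% in the middle third, 51% in the third at the uphill end (-6.0 kcal/mol to +37.8 kcal/mol); this step's class, at +18.9 kcal/mol, belongs to the last third; for related steps textbooks know this direction, the more downhill the earlier the saddle point, as the Hammond postulate. On a next step of this step's class allow for 2 points to either side of the class's median: eight of ten or more of its steps lie within that.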